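`C/C(C1CCC1)=[C:8]1\[CH2:4][C:5](=O)[O:6]1`

Bonds to keep track of in this one: C4-C8, C5-O6, C4-C5 and O6-C8, all four in `C/C(C1CCC1)=[C:8]1\[CH2:4][C:5](=O)[O:6]1>>CC(C1CCC1)=[C:8]=[O:6].O=[C:5]=[CH2:4]`. The step drawn here, read from left to right, is a [2+2] cycloreversion of a 4-alkylidene beta-lactone to two ketenes.

Left side to begin with. The reactant is one molecule with a four-membered lactone ring. Read round that ring: the alkylidene carbon C8, then the methylene carbon C4, then the carbonyl carbon C5, then the ring oxygen O6, whose second bond runs back to C8. C4 bears two hydrogens and nothing else outside the ring. C5 bears the carbonyl oxygen, which carries no label; its double bond to C5 is drawn the same on both sides of the arrow. C8 bears no hydrogen. It is the ring end of an exocyclic carbon-carbon double bond, and the outer carbon of that double bond carries a methyl group and a cyclobutyl group. Note for later: the cyclobutyl group is a separate ring, and none of its bonds appears among the changes.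

Now the changes. Two ring bonds break, C4-C8 and C5-O6, and these two share no atom. The other two ring bonds stay: C4-C5 rises to a double bond, and O6-C8 rises to a double bond. No bond forms between atoms that were apart, and no hydrogen changes place. One molecule becomes two.

What is new on the right: two cumulated units. In `CC(=[C:8]=[O:6])C1CCC1`, C8 carries double bonds to O6 and to the carbon with the methyl and cyclobutyl groups, and O6 is now a terminal oxygen. In `[CH2:4]=[C:5]=O`, C4 is a methylene end double-bonded to C5, and C5 bears C4 and its carbonyl oxygen.

In this class one molecule passes through the saddle point; level, geometries and harmonic frequencies: B3LYP-D3(BJ)/def2-SVP; an ideal gas, 298.15 K, 1 atm; barriers count from the reactant at its lowest located minimum. The Gibbs free energy of activation is the electronic barrier plus the changes in zero-point energy and thermal enthalpy, plus the entropy term, which is minus the temperature times the change in entropy. The barrier goes from 51.4 kcal/mol in electronic energy to 48.2 kcal/mol in free energy: by -3.2 kcal/mol. One molecule keeps its translation and nearly all its rotation: the entropy term alone comes to -0.6 kcal/mol. Over 55 counted reactions of the class: a median of -3.2 kcal/mol, -3.7 kcal/mol to -2.8 kcal/mol for four in five; here it lies inside that range. For a further reaction of the class: its electronic barrier less 3.2 kcal/mol, margin 0.5 kcal/mol: enough in at least four of five counted reactions. Here: 51.4 kcal/mol less 3.2 kcal/mol leaves 48.2 kcal/mol, against 48.2 kcal/mol computed: 0.0 kcal/mol apart, inside the margin.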